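`CCC(=O)[C@H:3]([C:8]#[CH:2])[O:6][S:9]C`

Two bonds change outright: C2-S9 forms and C3-O6 breaks. In the reactant `[CH:2]#[C:8][C@H:3]([O:6][S:9]C)C(=O)CC`, C3 carries a hydrogen, the ketone carbonyl, the alkyne carbon C8 and the oxygen O6, and O6 is joined to the sulfur S9, which bears a methyl group. The remaining three bonds change order as drawn. C8-C3 rises to a double bond and O6-S9 rises to a double bond. C2-C8, a triple bond in the reactant, is a double bond in the product `CCC(=O)[CH:3]=[C:8]=[CH:2][S@:9](C)=[O:6]`. C3 is a stereocentre in the reactant, S9 in the product.

The step drawn here, read from left to right, is a [2,3]-sigmatropic rearrangement of a propargylic sulfenate to an allenyl sulfoxide.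

The saddle point and the minima on both sides were optimised at B3LYP-D3(BJ)/def2-SVP. In the transition state the ketone carbonyl is s-cis to the forming C8-C3 double bond, and the reacting atoms C2, C8, C3, O6 and S9 form a ring of five atoms. Each further level is a single point on those geometries. How high is the barrier, and by how much does the number differ from level to level? What energy separates the two sides at each level?

Energies are given in electronic energy at B3LYP-D3(BJ)/def2-SVP in the gas phase, unless something else is named, and a barrier is counted from the reactant at its lowest located minimum. Of the three other levels, the one that shares its functional with the geometry's level comes first: in electronic energy in the gas phase, the change from B3LYP-D3(BJ)/def2-SVP to B3LYP-D3(BJ)/def2-TZVP//B3LYP-D3(BJ)/def2-SVP lowers the barrier, counted from the reactant at its lowest located minimum, by 3.7 kcal/mol. Two levels with other functionals remain. For the first of them, in electronic energy in the gas phase, the change from B3LYP-D3(BJ)/def2-SVP to M06-2X/6-31G(d)//B3LYP-D3(BJ)/def2-SVP raises the barrier, counted from the reactant at its lowest located minimum, by 8.9 kcal/mol. For the second, in electronic energy in the gas phase, the change from B3LYP-D3(BJ)/def2-SVP to ωB97X-D/def2-SVP//B3LYP-D3(BJ)/def2-SVP raises the barrier, counted from the reactant at its lowest located minimum, by 8.0 kcal/mol. As for the barriers themselves, on the geometries optimised at B3LYP-D3(BJ)/def2-SVP, the saddle point's and those of the minima on both sides, the barrier in electronic energy above the reactant at its lowest located minimum in the gas phase comes to 17.1 kcal/mol at B3LYP-D3(BJ)/def2-SVP, 13.5 kcal/mol at B3LYP-D3(BJ)/def2-TZVP, 26.1 kcal/mol at M06-2X/6-31G(d) and 25.1 kcal/mol at ωB97X-D/def2-SVP.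

Now the two sides of the step. The sulfenate and the allenyl sulfoxide are separated by a reaction energy of 1.4 kcal/mol in electronic energy between the separate, relaxed molecules of the two sides at B3LYP-D3(BJ)/def2-SVP in the gas phase. The first single point on the same minima yields a reaction energy of -12.0 kcal/mol in electronic energy between the separate, relaxed molecules of the two sides at B3LYP-D3(BJ)/def2-TZVP//B3LYP-D3(BJ)/def2-SVP in the gas phase. The next one yields a reaction energy of 4.7 kcal/mol in electronic energy between the separate, relaxed molecules of the two sides at M06-2X/6-31G(d)//B3LYP-D3(BJ)/def2-SVP in the gas phase. The remaining one yields a reaction energy of 4.1 kcal/mol in electronic energy between the separate, relaxed molecules of the two sides at ωB97X-D/def2-SVP//B3LYP-D3(BJ)/def2-SVP in the gas phase.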